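`C/[CH:2]=[CH:5]\N.O=[CH:8][NH:3]O`

The ring of atoms in which the bonds change holds C2, C5, C8 and N3, four atoms at the saddle point of the reaction `C/[CH:2]=[CH:5]\N.O=[CH:8][NH:3]O>>C[C@H:2]([C@H:5](N)[CH:8]=O)[NH:3]O`. A carbon-carbon bond forms, a carbon-nitrogen bond forms, a carbon-nitrogen bond breaks and a carbon-carbon double bond becomes a single bond: this step and the other members of its class, steps that start from two molecules, taken from a public data set and computed anew, share this pattern of bonds. Of a structure only the changing bonds, and which of them have an atom in common, decide on membership; 10 non-hydrogen atoms is the largest member's size. The alkene `C/[CH:2]=[CH:5]\N` is a propene with an amino group on its terminal alkene carbon: C2 carries the methyl group and a hydrogen, C5 carries the amino group and a hydrogen, and the methyl and amino groups stand cis across the double bond as drawn. The partner `O=[CH:8][NH:3]O` is a formamide with a hydroxyl group on its nitrogen: C8 carries the carbonyl oxygen and a hydrogen, and N3 carries the hydroxyl group and a hydrogen. The N3-C8 bond breaks. At the alkene, C5-C8 forms as a new bond, C2-N3 forms as a new bond, and C5-C2 drops to a single bond. In the product `C[C@@H:2]([NH:3]O)[C@H:5](N)[CH:8]=O`, C2 bears the methyl group, a hydrogen and N3, which holds its hydroxyl group and hydrogen; C5 bears the amino group, a hydrogen and C8, which holds its carbonyl oxygen and hydrogen as a formyl group. C2 and C5 are both stereocentres as drawn. In this class two molecules meet at the saddle point; its barriers here are measured from the separated molecules, at B3LYP-D3(BJ)/def2-SVP, gas phase, on that level's own geometries and harmonic frequencies. Zero-point energy is what a molecule's vibrations keep at absolute zero; a barrier takes in its change from starting point to saddle point. In electronic energy the barrier is 48.2 kcal/mol, with zero-point energy 49.7 kcal/mol: this step's correction comes to +1.5 kcal/mol. 210 steps counted for the class: a median correction of +1.1 kcal/mol, four in five between +0.3 kcal/mol and +1.9 kcal/mol; this step's correction lies inside that range. To estimate a further step of this class, add 1.1 kcal/mol to its electronic barrier and expect to be within 0.8 kcal/mol, as for at least four in five counted steps. Checked on this step itself: 49.3 kcal/mol from the rule, 49.7 kcal/mol from the calculation, a distance of 0.4 kcal/mol, inside the margin.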